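A: Start at the reactant end, with every bond still as drawn. The molecule is `CO/[C:9](N)=[CH:8]\[NH2:4]`. C9 and C8 are joined by a double bond. C9 carries a methoxy group and an amino group; C8 carries H8 and the amino nitrogen N4.

B: And the product?

A: `CO[CH:9](N)[C-:8]=[NH2+:4]`. The former H8 now sits on C9, which has four single bonds. C8 is left with two neighbours and a formal negative charge, and N4 bears the formal positive charge.

B: Then the list of changes is short. C9-H8 forms. C8-H8 breaks. H8 moves from one carbon to its direct neighbour.

A: Yes. The reacting atoms C8, C9 and H8 form a ring of three atoms at the transition state. In the drawn structures N4-C8 rises to a double bond and C9-C8 drops to a single bond.

B: Here are my questions. Where does H8 stand between the two carbons as the path goes on? Where on the path does the transition state lie? How high is the barrier? And does the hydrogen shift run in one go or in parts?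

A: Two conventions come in here. For the bonds, the bond orders are of Wiberg's kind, in the IAO basis. For the energies, energies are given in electronic energy at B3LYP-D3(BJ)/def2-SVP in the gas phase, unless something else is named, and a barrier is counted from the minimum at the reactant end of the path.

B: Good. Take a point on the reactant side and look at H8 and its two carbons.

A: The calculation gives that 29% into the stretch of the path in which the bonds change, the electronic energy at B3LYP-D3(BJ)/def2-SVP in the gas phase stands at 50.7 kcal/mol above the minimum at the reactant end of the path; C9-H8 is 1.56 Å long (bond order 0.20), C8-H8 is 1.22 Å long (0.70).

B: Now the top. Where is it?

A: According to the calculation, the transition state lies at 47% of the stretch of the path in which the bonds change. Further, judged by how far the bond changes have come, the transition state is central.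

B: What do H8 and the two carbons look like there?

A: In the calculation, 47% into the stretch of the path in which the bonds change, the electronic energy at B3LYP-D3(BJ)/def2-SVP in the gas phase stands at 56.3 kcal/mol above the minimum at the reactant end of the path; C9-H8 is 1.38 Å long (bond order 0.42), C8-H8 is 1.33 Å long (0.46).

B: And the height, as a barrier?

A: The calculation gives a barrier of 56.3 kcal/mol in electronic energy above the minimum at the reactant end of the path at B3LYP-D3(BJ)/def2-SVP in the gas phase. On the same geometries it gives a barrier of 54.5 kcal/mol in electronic energy above the minimum at the reactant end of the path at ωB97M-V/def2-TZVP//B3LYP-D3(BJ)/def2-SVP in the gas phase.

B: My question on the course of the shift is still open.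

A: The calculation finds that along the path the bonds change in one stage. For the bond to the new carbon, C9-H8 reaches half of its change at 49% of the stretch of the path in which the bonds change. For the bond to the old carbon, C8-H8 reaches half of its change at 46% of that stretch.

B: Then go to the product end. Look once again at H8, at its distance to C9 and to C8, and at the energy that remains.

A: The calculation gives that 98% into the stretch of the path in which the bonds change, the electronic energy at B3LYP-D3(BJ)/def2-SVP in the gas phase stands at 39.3 kcal/mol above the minimum at the reactant end of the path; C9-H8 is 1.13 Å long (bond order 0.84), C8-H8 is 1.84 Å long (0.06).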